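Student: In `CC(C)C[C:7](/[CH:1]=[N:6]/C)=[CH:2]/[O:4][C:9](C)=O>>CC(C)C/[C:7](=[CH:1]/[N:6](C)[C:9](C)=O)[CH:2]=[O:4]`, what has to happen to the bonds, and how far does the barrier of this step shift between two kinds of calculation?

Tutor: N6-C9 has to be made and O4-C9 has to be broken. The step drawn here, read from left to right, is a 1,5-shift of an acyl group from oxygen to nitrogen.

Let us start at C7 in the reactant. This carbon has three carbon neighbours: C1, C2 and the methylene carbon of an isobutyl group. C7 is joined to C2 by a double bond, and C2 carries one hydrogen and O4. O4 is the ester oxygen of an enol acetate, bonded to C2 on one side and to C9 on the other. C9 is the carbonyl carbon of the acetyl group, and it also bears a methyl group and its carbonyl oxygen. Neither of these two groups has a bond on the list of changes. On the other arm, C1 carries one hydrogen and is joined to N6 by a double bond, and N6 bears a methyl group. That arm is an imine. The reactant has no ring: N6, C1, C7, C2 and O4 form an open chain of five atoms, with the acetyl group at the O4 end.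

Along that chain, C1-C7 rises to a double bond and C2-O4 rises to a double bond, while N6-C1 drops to a single bond and C7-C2 drops to a single bond. New in the product is an amide nitrogen: N6 now bears the methyl group, the acetyl group and C1. C2 and O4 are now an aldehyde group on C7.

Geometries from B3LYP-D3(BJ)/def2-SVP; on them electronic energies in the gas phase, barriers from the reactant at its lowest located minimum. The barrier of this step: 16.6 kcal/mol at B3LYP/def2-SVP; 13.4 kcal/mol at B3LYP-D3(BJ)/def2-SVP; the move, -3.2 kcal/mol. The class's own record, 96 steps computed alike: a median move of -2.5 kcal/mol, eight of ten from -4.8 kcal/mol to -0.6 kcal/mol: this step lies inside that span. The barrier at B3LYP/def2-SVP with the class's median added came within 2.3 kcal/mol of the barrier at B3LYP-D3(BJ)/def2-SVP in eight of ten or more of these steps: allow for as much on a next step of the class. For this step the sum is 14.1 kcal/mol and the barrier at B3LYP-D3(BJ)/def2-SVP 13.4 kcal/mol: 0.7 kcal/mol apart, within the allowance; taken as it is, the barrier at B3LYP/def2-SVP misses that at B3LYP-D3(BJ)/def2-SVP by 3.2 kcal/mol; this step is itself among the 96 steps counted.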